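Bonds to make and break in `O=[C:3]1[CH2:6]/[C:2](=C/c2ncco2)[O:1]1>>O=[C:3]=[O:1].C(c1ncco1)=[C:2]=[CH2:6]`: C6-C3 and O1-C2 break, C6-C2 rises to a double bond and C3-O1 rises to a double bond. The step drawn here, read from left to right, is a loss of carbon dioxide from a 4-alkylidene beta-lactone to an allene.

Note to self: no new connection appears between atoms that start out unbonded. All four bonds on the list belong to one ring of the reactant, a four-membered ring running O1, C2, C6, C3 and back to O1. The two that break sit opposite each other in that ring, and the other two make up the remaining sides.

Now what each ring atom carries. C3 is the carbonyl carbon of the lactone: it has a double bond to an unlabelled oxygen outside the ring and single bonds to O1 and C6. O1 is the ring oxygen, with single bonds to C3 and C2. C6 is a methylene carbon with two hydrogens and nothing else on it. C2 has single bonds to O1 and C6 and a double bond to an unlabelled carbon outside the ring. That outer carbon bears one hydrogen and an oxazole ring, attached through the ring carbon lying between the ring nitrogen and the ring oxygen. The oxazole has five ring atoms, and none of its bonds is on the list. No bond to hydrogen is on it either, and no structure as drawn has a formal charge.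

Two neutral molecules come out. In carbon dioxide, C3 has double bonds to both of its oxygens. In the allene, C2 has no oxygen and stands between two double bonds, one of them to the methylene carbon C6.

The geometries come from B3LYP-D3(BJ)/def2-SVP; the barriers, electronic energies in the gas phase, count from the reactant at its lowest located minimum. Between B3LYP-D3(BJ)/def2-SVP and B3LYP-D3(BJ)/def2-TZVP this step's barrier moves by -3.3 kcal/mol: from 51.7 kcal/mol to 48.4 kcal/mol. Of its class 39 steps are computed alike: for them that move has a median of -3.7 kcal/mol, and eight of ten lie between -4.1 kcal/mol and -3.1 kcal/mol: this step lies inside that span. Add the class's median to a barrier at B3LYP-D3(BJ)/def2-SVP: in eight of ten or more of these steps the sum lay within 0.6 kcal/mol of the barrier at B3LYP-D3(BJ)/def2-TZVP; on a next step of the class allow for as much. This step's own sum, 48.0 kcal/mol, misses its barrier at B3LYP-D3(BJ)/def2-TZVP by 0.4 kcal/mol: within the allowance; with nothing added the two barriers lie 3.3 kcal/mol apart; this step is itself among the 39 steps counted. B3LYP-D3(BJ)/def2-TZVP puts this step's barrier too low: on the same geometries ωB97M-V/def2-TZVP gives 55.7 kcal/mol.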